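A: Look at the structures: `C#CCOc1noc2c1C[N@H+:1]([C@@:6](Oc1ccccc1)(OC(C)(C)C)[O-:10])CC[C@@H]2C.c1ccc[nH:11][c:4]1=[O:5]>>c1cc(O[C@:6]([N:1]2CC[C@H](C)c3onc(c3C2)OCC#C)(OC(C)(C)C)[OH:10])ccc1.c1[n:11][c:4]([OH:5])ccc1`. The forecaster thought of the pyridone as a shuttle working at both ends.

B: What do the drawn atoms give it to work with?

A: C6 is tetrahedral and bears N1, O10, a phenoxy group and a tert-butoxy group. N1 carries H1 and a positive charge, O10 a negative charge. In the pyridone, N11 carries H11 and C4 carries O5. On the right, O10-H11 and H1-O5 form, while N1-H1 and N11-H11 break, and the pyridone has become its hydroxypyridine form.

B: What did the forecaster make of those charges?

A: The forecaster argued that the reactant should be badly charge-separated in the gas phase, with a naked alkoxide next to an ammonium centre. It reasoned that neutralising it should be strongly downhill, even after paying for what it mistook for the less favourable tautomer of the shuttle; in the gas phase the free hydroxypyridine is slightly more stable than the pyridone.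

B: And for the barrier?

A: The forecaster expected that driving force to keep the barrier down. It reasoned that zero-point loss in the stretching modes should largely cancel the electronic barrier.

B: What would the saddle point look like?

A: The forecaster pictured one event with both protons in flight, each between compressed donor and acceptor atoms. It reasoned that pulling H11 away should make O5 increasingly anionic and thus a better acceptor for H1. It expected N11-H11 to be stretched, and it expected H1-O5 to be a close contact.

B: Now the calculation. What is the step, as drawn?

A: The drawing shows a proton relay via 2-pyridone that turns a zwitterionic tetrahedral adduct into the neutral one.

B: And what kind of numbers are these?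

A: Energies and structures were produced by OrbMol v2, a neural network potential. Counting starts at the reactant-side minimum, with gas-phase free energy (298 K, 1 atm, low modes treated after Grimme); at the reactant end the molecules form a single complex.

B: How large is the barrier?

A: The computation yields a barrier of 3.7 kcal/mol. The blind forecast of 3.0 kcal/mol for the barrier turned out 0.7 kcal/mol too low. A single arrangement and conformer of the partners was followed, and a lower one may exist.

B: And the reaction energy?

A: Computed, this step shows a reaction energy that comes to 0.0 kcal/mol from one end of the path to the other, the products lying together as one complex. At this level, and from complex to complex, the guess of a strongly downhill step did not hold.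

B: Now the bonds, one picture at a time. What do the two sides show?

A: The optimised reactant has N1-H1 at 1.04 Å at the start of the path and N11-H11 at 1.04 Å at the path's start. The optimised product has O10-H11 at 1.00 Å at the end of the path and H1-O5 at 0.99 Å at the product end.

B: And the saddle point, in bond orders?

A: GFN2-xTB yielded the Wiberg bond orders. For the bonds that form, the saddle point shows a bond order of 0.52 for O10-H11 in the transition state and a bond order of 0.21 for H1-O5. For the bonds that break, it shows a bond order of 0.68 for N1-H1 and a bond order of 0.34 for N11-H11. Of the carbon-oxygen bonds, the computation shows a bond order of 1.12 for C6-O10 and a bond order of 1.38 for O5-C4.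

B: And the lengths?

A: The transition state has O10-H11 of length 1.14 Å at the saddle point and N1-H1 at 1.11 Å in the transition structure.

B: What about the bond from N11 to H11?

A: Here the structure has N11-H11 measuring 1.37 Å at the saddle. The forecast of 1.40 Å for N11-H11 was 0.03 Å too long.

B: And the bond from H1 to O5?

A: The saddle point has H1-O5 measuring 1.46 Å at the saddle point. The guess of 1.40 Å for H1-O5 lay 0.06 Å too short. The potential stands in for ωB97M-V with def2-TZVPD. The energy of the saddle point was lowered by three tenths of a kcal/mol, to agree with DFT on related steps.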